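How far along its path does the saddle point of this silyl step lie, and where does that stand among steps of its kind?

Begin with the groups on the reacting atoms, which you can read straight off the labelled reaction `CN(C)C(=O)[C:4](=[O:1])[CH2:6][SiH:7](C)C>>CN(C)C(=O)[C:4]([O:1][SiH:7](C)C)=[CH2:6]`.

On the left stands `CN(C)C(=O)[C:4](=[O:1])[CH2:6][SiH:7](C)C`. C4 is a ketone carbon. It carries O1 by a double bond, and its two other neighbours are C6 and the carbonyl carbon of a dimethylamide group. Two carbonyl groups are therefore joined directly to each other in this molecule. C6 is a methylene carbon with two hydrogens, and it stands between C4 and silicon. Si7 carries one hydrogen and two methyl groups, and its fourth bond goes to C6. O1 has C4 as its sole neighbour.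

On the right stands `[CH2:6]=[C:4]([O:1][SiH:7](C)C)C(=O)N(C)C`. Si7 still has its hydrogen and its two methyl groups, and its fourth bond now goes to O1. C6 is a methylene end with its two hydrogens, joined to C4 by a double bond. C4 has the same three neighbours as on the left: O1, C6 and the carbonyl carbon of the dimethylamide group. The two structures are isomers.

The step drawn here, read from left to right, is a 1,3-shift of a silyl group from carbon to oxygen.

Now follow the labelled atoms across the arrow, one bond at a time. Si7-O1 forms. Si7-C6 breaks. C6-C4 rises to a double bond. C4-O1 drops to a single bond. That makes one bond formed and one broken, and two more that change order while their atoms stay joined. C4 is bound to O1 and to C6 in both structures, and silicon is what changes its partner, from the carbon end of that chain to the oxygen end. The remaining atoms keep their connections: the dimethylamide group stands on C4 on both sides of the arrow, with its nitrogen and its two methyl groups as they were, and the hydrogen and the methyl groups on Si7 stay on Si7. The path from left to right therefore concerns four bonds: Si7-O1, Si7-C6, C6-C4 and C4-O1.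

A bond's progress is the share made of its change in Wiberg bond order from end to end of the path; the energies, electronic, in the gas phase, at B3LYP-D3(BJ)/def2-SVP, count from the minimum at the reactant end of the path. 37.0 kcal/mol up to the saddle point, -5.2 kcal/mol from end to end of the path. At the saddle point Si7-O1 measures 2.01 Å (bond order 0.40) and Si7-C6 measures 2.28 Å (bond order 0.36). The 136 steps of its class, computed alike, have a median of 54% for how far the two forming and breaking bonds have come at the saddle point, and eight of ten lie between 52% and 55%; here it is 53% on the mean: this step lies at the lower edge of that span, within a point of its end. Cut in two at their median reaction energy, -7.9 kcal/mol, these steps stand so: the more downhill half has its saddle points at a median of 53%, the other half at 54%: within a point of each other: in this class the two halves do not part; this step is of the less downhill half. Beside two other classes computed alike, from the most downhill on, each with its median reaction energy and the median of how far the bonds have come at its saddle points: 143 steps of the kind a reduction of a carbonyl group by a borane (hydride from boron to carbon): -41.0 kcal/mol, 31%; 337 steps of the kind a retro-Diels-Alder loss of dinitrogen from a 3,6-dihydropyridazine to a diene: -31.5 kcal/mol, 39%; this step's own class, 136 steps: -7.9 kcal/mol, 54%. On a next step of this step's class allow for 2 points to either side of the class's median: eight of ten or more of its steps lie within that.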